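As drawn, `CC(=O)[N-:4]/[N+:9](C)=[N:3]/C` is a chain of three nitrogens. N4 at one end carries the acetyl group, N9 in the middle carries a methyl group, and N3 at the other end carries a methyl group as well. The formal negative charge is drawn on N4 and the formal positive charge on N9, with a double bond between N9 and N3. The alkyne `c1csc([C:7]#[CH:6])c1` is terminal: C7 bears the thienyl ring and C6 bears only hydrogen.

The fork lies in which end of the chain meets which alkyne carbon. On path 1 the new bonds are N3-C6 and N4-C7, giving `CC(=O)[N:4]1[C:7](c2cccs2)=[CH:6][N:3](C)[N:9]1C`. On path 2 the new bonds are N3-C7 and N4-C6, giving `CC(=O)[N:4]1[CH:6]=[C:7](c2cccs2)[N:3](C)[N:9]1C`. Two bonds form on each path, and each product as drawn holds a five-membered ring containing all three nitrogens and both alkyne carbons. On path 1 the thienyl-bearing carbon ends up bonded to the acetyl-bearing N4; on path 2 it ends up bonded to the methyl-bearing N3.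

From these structures alone the forecaster reasoned that the acetyl group would pull the negative charge of the dipole into its carbonyl. The forecaster expected that N3 would then be the more nucleophilic end. The forecaster thought that a nucleophile should prefer the terminal carbon C6, since the developing negative character would then sit on C7 beside the thienyl ring. Matching the more nucleophilic end with the more electrophilic carbon should pair N3 with C6 and N4 with C7, the bonds of path 1. The forecaster also argued that the thienyl ring beside the acetyl-bearing N4 would eat into this electronic preference. The forecaster expected that the electronic matching would outweigh that penalty, and the forecaster judged that path 1 would have the lower barrier by a gap of limited size.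

Barriers are counted from the separated molecules; unless something else is named they are given in electronic energy, in the gas phase, at ωB97M-V/def2-TZVP//B3LYP-D3(BJ)/def2-SVP. The blind forecast that path 1 would have the lower barrier does not hold: the barrier in electronic energy above the separated molecules at ωB97M-V/def2-TZVP//B3LYP-D3(BJ)/def2-SVP in the gas phase on path 2, 11.4 kcal/mol, is lower than that on path 1, 14.8 kcal/mol. On the size of the separation, the blind forecast of 2.0 kcal/mol for the gap by which path 1 would lie below the other, both barriers taken in electronic energy above the separated molecules at ωB97M-V/def2-TZVP//B3LYP-D3(BJ)/def2-SVP in the gas phase, came out 5.4 kcal/mol too large.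

Set side by side in the calculation, the barrier in electronic energy above the separated molecules at ωB97M-V/def2-TZVP//B3LYP-D3(BJ)/def2-SVP in the gas phase of path 1 lies 3.4 kcal/mol above that of path 2. Path 2 is favoured over path 1, of the paths computed.

The next question is how the two saddle points are built. By bond order is meant the Wiberg bond order in the IAO basis, by charge the IAO charge, at B3LYP-D3(BJ)/def2-SVP. The optimised saddle point of path 2 has N3-C7 at 2.29 Å and N4-C6 at 2.05 Å at the transition state of path 2. The saddle point of path 1 has N3-C6 at 1.95 Å and N4-C7 at 2.48 Å at the transition state of path 1, and at the transition state of path 1, N4-C7 is less advanced than N3-C6. Across the pair, the transition state is early in both paths.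

Charges on the two ends of the chain come next. At N3, the charge on N3 at the transition state of path 1, -0.15 e, is more positive than that at the transition state of path 2, -0.18 e. At N4, the charge on N4 at the transition state of path 2, -0.26 e, and that at the transition state of path 1, -0.28 e, are about the same. On the alkyne carbons, path 2 has a charge of -0.05 e on C7 at the transition state of path 2 and a charge of -0.17 e on C6. Path 1 has a charge of -0.03 e on C7 at the transition state of path 1 and a charge of -0.16 e on C6.

Turning to the products of the two paths, the reaction energy in electronic energy between the separate, relaxed molecules of the two sides at ωB97M-V/def2-TZVP//B3LYP-D3(BJ)/def2-SVP in the gas phase on path 1, -63.2 kcal/mol, is higher than that on path 2, -66.8 kcal/mol. Finally, the barrier in electronic energy above the separated molecules at B3LYP-D3(BJ)/def2-SVP in the gas phase on path 2, 5.1 kcal/mol, and that on path 1, 5.9 kcal/mol, are about the same.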